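`N#Cc1ccc([N:6]=[N+:8]=[N-:4])cc1.C1[CH:1]=[CH:2]1>>N#Cc1ccc([N:6]2[N:8]=[N:4][C@@H:2]3C[C@H:1]23)cc1`

`CC(C)(C)[N:6]=[N+:8]=[N-:4].C1[CH:1]=[CH:2]1>>CC(C)(C)[N:6]1[N:8]=[N:4][C@@H:2]2C[C@H:1]12`

Taken from left to right as drawn, the one reaction is a 1,3-dipolar cycloaddition of an azide to an alkene and so is the other.

The single change between the two reactions is the group on N6: a 4-cyanophenyl group in the 4-cyanophenyl member, a tert-butyl group in the tert-butyl member. The left-hand side of each holds two molecules: an organic azide, with the chain N6, N8, N4 and the group bound to its end atom N6, and cyclopropene, a three-membered carbon ring with the double bond C1-C2. The positive formal charge of the azide lies on N8, the negative one on N4. The right-hand side of each holds one bicyclic molecule: a five-membered ring of N6, N8, N4, C2 and C1, and a three-membered ring that contains C1 and C2 as well. In both members, N6-C1 and N4-C2 are new bonds. N6-N8 and C1-C2 each drop to a single bond, and the formal charges are gone; no pair of atoms loses its bond entirely. On both sides the changed group sits directly on N6, an atom whose bonds change. In the 4-cyanophenyl member a carbon of the benzene ring is bound to N6, and the cyano group stands at the para position of that ring; in the tert-butyl member the central carbon of the group is bound to N6.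

Lower means more negative or less positive, and a lower member is named only where the two differ by more than 1.0 kcal/mol; either member's reaction energy is a difference between the separate, relaxed molecules of the two sides: right-hand side less left-hand side; the four reaction energies are electronic energies, computed for the gas phase; the structures of reactants and products were optimised once, at B3LYP-D3(BJ)/def2-SVP, and both levels use them. The 4-cyanophenyl member has a reaction energy of -55.0 kcal/mol at B3LYP-D3(BJ)/def2-SVP, the tert-butyl member one of -52.2 kcal/mol, so that the 4-cyanophenyl member lies 2.8 kcal/mol lower. At B3LYP-D3(BJ)/def2-TZVP the reaction energy of the 4-cyanophenyl member is -49.2 kcal/mol and that of the tert-butyl member -45.6 kcal/mol: the 4-cyanophenyl member is lower in reaction energy by 3.6 kcal/mol. On paper, the tert-butyl member's reaction forwards and the 4-cyanophenyl member's backwards add up to an exchange, whose energy is the tert-butyl member's reaction energy less the 4-cyanophenyl member's. The shifts from B3LYP-D3(BJ)/def2-SVP to B3LYP-D3(BJ)/def2-TZVP are +5.8 kcal/mol (the 4-cyanophenyl member) and +6.6 kcal/mol (the tert-butyl member); that takes the difference from +2.8 kcal/mol to +3.6 kcal/mol: a change of 0.8 kcal/mol. For this class the count runs over 490 pairs, which draw on 505 reactions: signs aside, the median is 6.8 kcal/mol for a reaction energy's shift and 0.4 kcal/mol for a difference's change, and 0.9 kcal/mol bounds the change in eight pairs out of ten; ranking is possible at B3LYP-D3(BJ)/def2-SVP for 350 pairs: at B3LYP-D3(BJ)/def2-TZVP the ranking comes out the same in 299, opposite in 1, too close to call in 50; that count includes this pair. For a pair of the class that was not counted, no correction is applied: the difference at B3LYP-D3(BJ)/def2-SVP is taken over at B3LYP-D3(BJ)/def2-TZVP, and eight times out of ten that misses by 0.9 kcal/mol or less; the lower member stays the lower in 299 of 350 pairs that can be ranked; for a single reaction energy the median shift is 6.8 kcal/mol, two times the difference's 0.4 kcal/mol or more; what is measured is the change of level, not the error of either level. This pair: a change of 0.8 kcal/mol in the difference, within the 0.9 kcal/mol that covers eight pairs in ten; the 4-cyanophenyl member stays the lower member, at B3LYP-D3(BJ)/def2-SVP and at B3LYP-D3(BJ)/def2-TZVP.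

How often such an estimate holds was counted on some computed cases of the class; for further cases it may hold less often.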